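`CC(C)(C)O[C@H:9]1[CH:1]=[CH:2][S:5]1>>CC(C)(C)O/[CH:9]=[CH:1]/[CH:2]=[S:5]`

`Fc1ccc([C@H:9]2[CH:1]=[CH:2][S:5]2)cc1>>Fc1ccc(/[CH:9]=[CH:1]/[CH:2]=[S:5])cc1`

The pair shown is made of two reactions of a single class: each time, from left to right as drawn, a four-electron ring opening of a 2H-thiete.

Both reactions turn on the same four atoms, S5, C2, C1 and C9, and in each one molecule stands on either side. On the left-hand side of the tert-butoxy member and of the 4-fluorophenyl member, these four atoms make a four-membered ring, with a carbon-carbon double bond between C1 and C2 and with S5 joined to both C2 and C9. On the right-hand side of each they make an open chain, running C9, C1, C2, S5. S5-C9 breaks, and the ring is gone. C2-C1 drops to a single bond. C1-C9 rises to a double bond. S5-C2 rises to a double bond. No bond forms between atoms that were apart on the left-hand side. The one group changed is the one on C9, and on both sides it sits on that atom, whose bonds change. In the tert-butoxy member it is a tert-butoxy group, joined through its oxygen. In the 4-fluorophenyl member it is a 4-fluorophenyl group, joined through a carbon of its benzene ring; the fluorine stands further off, on the ring carbon opposite that point of attachment.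

The four numbers rest on the structures optimised at B3LYP-D3(BJ)/def2-SVP, on which the harmonic frequencies are computed at the same level; reaction energies are ranked with their signs, the more negative being the lower, and not ranked at 1.0 kcal/mol or less apart; right-hand side less left-hand side, taken between the reactant and the product, each at its lowest located minimum: that is either member's reaction energy; the level B3LYP-D3(BJ)/def2-SVP and the gas phase are common to the four reaction energies; free energy is meant at 298.15 K, with each molecule as an ideal gas at 1 atm.

In electronic energy the reaction energy of the tert-butoxy member is -16.6 kcal/mol and that of the 4-fluorophenyl member -14.7 kcal/mol; the two differ by 1.9 kcal/mol, with the tert-butoxy member the lower.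

In free energy the tert-butoxy member shows a reaction energy of -17.5 kcal/mol, the 4-fluorophenyl member one of -15.1 kcal/mol; the two differ by 2.4 kcal/mol, with the tert-butoxy member the lower.

The 4-fluorophenyl member's reaction energy less the tert-butoxy member's equals the energy of an exchange on paper, in which the 4-fluorophenyl member's reaction runs forwards and the tert-butoxy member's backwards.

The shifts from electronic energy to free energy are -0.9 kcal/mol (the tert-butoxy member) and -0.4 kcal/mol (the 4-fluorophenyl member); that takes the difference from +1.9 kcal/mol to +2.4 kcal/mol: a change of 0.5 kcal/mol.

The count for this class covers 87 pairs built from 82 reactions: this change of the kind of energy shifts a reaction energy by 0.7 kcal/mol and the difference within a pair by 0.3 kcal/mol, median sizes; in eight pairs out of ten the difference changes by at most 0.7 kcal/mol; 64 pairs can be ranked in electronic energy, and in free energy the ranking is unchanged in 63, reversed in none and lost, as too close, in 1; the pairs counted for the class include this pair.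

In the case of one more pair from this class, estimate the difference in free energy by the one in electronic energy; eight times out of ten the two lie within 0.7 kcal/mol; of the 64 ranked pairs the ranking survives in 63; a difference changes by 0.3 kcal/mol in the median, a reaction energy on its own shifts by 0.7 kcal/mol: at least twice as much; what is measured is the change of the kind of energy, not the error of the harmonic treatment.

This pair's own difference changes by 0.5 kcal/mol between the two settings, within the rule's 0.7 kcal/mol; the tert-butoxy member stays the lower member, in electronic energy and in free energy.

How often such an estimate holds was counted on some computed cases of the class; for further cases it may hold less often.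

The electronic reaction energies are better taken from ωB97M-V/def2-TZVP, which on the same geometries gives -10.4 kcal/mol for the tert-butoxy member and -7.1 kcal/mol for the 4-fluorophenyl member.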